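`[NH:3]=[NH+:1][NH-:6].[CH2:7]=[CH2:9]`

Hydrogen is all that sits on the reacting atoms: N3 and N6 at the two ends of the nitrogen chain each carry one hydrogen, N1 between them carries one as well, and C7 and C9 are both methylene ends. The reaction as drawn is `[NH:3]=[NH+:1][NH-:6].[CH2:7]=[CH2:9]>>[NH:3]1[NH:1][NH:6][CH2:9][CH2:7]1`. As drawn, from left to right, this step is a 1,3-dipolar cycloaddition of an azimine to an alkene. The azimine `[NH:3]=[NH+:1][NH-:6]` has N3 joined to N1 by a double bond and N1 joined to N6 by a single bond, with the positive charge on N1 and the negative charge on N6. The alkene `[CH2:7]=[CH2:9]` has a double bond between C7 and C9. Two bonds form: N3-C7 and N6-C9. N3-N1 drops to a single bond, and C7-C9 drops to a single bond. The product `[CH2:9]1[CH2:7][NH:3][NH:1][NH:6]1` is a neutral five-membered ring made up of N3, N1, N6, C9 and C7. The level is B3LYP-D3(BJ)/def2-SVP throughout, and the kind of energy is electronic; every structure stays as optimised in the gas phase; a solvent model changes the energy alone; a barrier is counted from the separated molecules. This step has a barrier of 11.6 kcal/mol in the gas phase and one of 13.6 kcal/mol in a conductor-like polarizable continuum model of acetonitrile, and the shift is +2.0 kcal/mol. Across the 203 steps counted in this class, the shift of the barrier has +4.1 kcal/mol as its median and +1.7 kcal/mol to +6.3 kcal/mol as the span of eight in ten; this step is one of the counted; it lies within that span. With a further step of the class in view, add 4.1 kcal/mol to its barrier in the gas phase to estimate the one in the conductor-like model of acetonitrile; the margin on that is 2.4 kcal/mol, the farthest that the span runs from its median; the margin is as wide as the shift scatters in the class and says nothing of a model's accuracy; more than half of the median shift is margin here (2.4 kcal/mol of 4.1 kcal/mol): the direction carries to a further step, the size much less so. Taking this step as the case, 11.6 kcal/mol plus 4.1 kcal/mol is 15.7 kcal/mol; computed in the conductor-like model of acetonitrile, the barrier is 13.6 kcal/mol, so that 2.1 kcal/mol lies between the two, inside the margin; the barrier in the gas phase, left as it is, lies 2.0 kcal/mol from the value computed in the conductor-like model of acetonitrile: nearer than the rule's estimate.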